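Note to self on this one. Start with what lay in front of the forecaster: the two structures, the bonds that change, the level, the medium and the questions asked. Every number of the calculation stayed hidden from it.

The step as drawn is `N#Cc1ccc([N:5]=[N+:9]=[N-:6])cc1.CC(=O)[C:7]#[CH:1]>>CC(=O)[c:7]1[n:6][n:9][n:5](-c2ccc(C#N)cc2)[cH:1]1`. The step drawn here, read from left to right, is a 1,3-dipolar cycloaddition of an azide to an alkyne. Partner A is `N#Cc1ccc([N:5]=[N+:9]=[N-:6])cc1`, which bears N5, N6 and N9, and partner B is `[CH:1]#[C:7]C(C)=O`, which bears C1 and C7. Reading the labels: N5 carries the cyanophenyl ring, N9 is the middle nitrogen of the azide and N6 is its terminal nitrogen. C1 is the terminal alkyne carbon with its hydrogen, and C7 bears the acetyl group. Two bonds form, N5-C1 and N6-C7. The product holds a five-membered ring of three nitrogens and two carbons.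

So what would someone make of these structures alone? The forecaster reasoned that the azide would add across the triple bond in one step. The forecaster expected the acetyl group to make C1 the more electrophilic end of the alkyne. It reasoned that the acetyl group would also lower the empty orbital of the alkyne, so the main interaction should be the filled azide orbital donating into it. It expected the bond to the terminal carbon C1 to run ahead. N5-C1 should be somewhat shorter than N6-C7, and the forecaster reasoned that the adjacent acetyl group would hold the second bond back. The forecaster guessed a length for each of the two bonds. For the barrier, the acetyl group should help and the cyanophenyl group should hurt slightly. The forecaster argued that going from the complex to the tight cyclic transition state would add a free-energy cost. It guessed one value for the barrier from these points. The forecaster concluded that the transition state would be central on the reaction coordinate.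

Now the calculation, conventions included. The level is ωB97M-V/def2-TZVP//B3LYP-D3(BJ)/def2-SVP in the gas phase, the energies are given in free energy (low modes after Grimme, 1 M) and a barrier is counted from the complex of the two partners, unless something else is named. The orbital energies open the numbers, with the HOMO of partner A at -6.9 eV at B3LYP-D3(BJ)/def2-SVP beside the LUMO of partner A at -2.1 eV at B3LYP-D3(BJ)/def2-SVP. Across from these stand the HOMO of partner B at -7.4 eV at B3LYP-D3(BJ)/def2-SVP and the LUMO of partner B at -1.8 eV at B3LYP-D3(BJ)/def2-SVP. The two crossings come to a gap of 5.1 eV from the HOMO of partner A to the LUMO of partner B at B3LYP-D3(BJ)/def2-SVP and a gap of 5.3 eV from the HOMO of partner B to the LUMO of partner A at B3LYP-D3(BJ)/def2-SVP.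

How high is the climb? The calculation arrives at a barrier of 25.0 kcal/mol in free energy (low modes after Grimme, 1 M) above the complex of the two partners at ωB97M-V/def2-TZVP//B3LYP-D3(BJ)/def2-SVP in the gas phase. The blind forecast of 23.0 kcal/mol for the barrier in free energy (low modes after Grimme, 1 M) above the complex of the two partners at ωB97M-V/def2-TZVP//B3LYP-D3(BJ)/def2-SVP in the gas phase came out 2.0 kcal/mol too low, which counts as a hit. The other number on the energy profile is a -63.8 kcal/mol reaction energy in free energy (low modes after Grimme, 1 M) between the minima at the two ends of the path at ωB97M-V/def2-TZVP//B3LYP-D3(BJ)/def2-SVP in the gas phase.

Next, the geometry. The optimised structure has N5-C1 at 2.13 Å at the transition state. The forecast of 2.18 Å for N5-C1 came out 0.05 Å too long, which counts as a hit. On the acetyl side of the ring-to-be stands N6-C7 at 2.22 Å. Turning to that distance, the forecast of 2.32 Å for N6-C7 came out 0.10 Å too long, which counts as a hit.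

How far have the bonds come? Bond orders are Wiberg bond orders in the IAO basis and charges are IAO charges, at B3LYP-D3(BJ)/def2-SVP. The forming bonds carry a bond order of 0.30 for N5-C1 at the transition state and a bond order of 0.27 for N6-C7. Inside the partners stand a bond order of 2.15 for N9-N6 and a bond order of 2.50 for C1-C7. The partners themselves carry a net charge of 0.01 e on partner A at the transition state and a net charge of -0.01 e on partner B at the transition state. N5-C1 has covered 24% of the way to its product bond order at the transition state, and N6-C7 has covered 21% of the way to its product bond order. The two forming bonds have made 22% of their change in bond order on average. N5-C1 and N6-C7 are about equally far along at the transition state. Along the path N5-C1 and N6-C7 change together, and the path has a single stage. On the look of the transition state, the blind forecast that the transition state would be central does not hold: the saddle point is early.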